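At the reactant end of the path stands the ammonium ylide `[CH2-][N+](C)(C)C[C@@H](C)COC`, and the whole step is drawn as `COC[C@H:6](C)[CH2:8][N+:9](C)(C)[CH2-:2]>>C[N:9](C)[CH3:2].COC[C:6](C)=[CH2:8]`. N9 carries the formal positive charge and two methyl groups. Its other two neighbours are C2, a methylene carbon with the formal negative charge, and C8, a methylene carbon joined to C6. C6 holds H6, a methyl group and a methoxymethyl group.

The step drawn here, read from left to right, is an alpha',beta elimination of a free ammonium ylide over five centres, the ylide carbon taking the beta hydrogen, giving an alkene and a tertiary amine.

Read off the drawing, one bond forms, H6-C2, and two bonds break, H6-C6 and C8-N9, while C6-C8 rises to a double bond. In the amine `C[N:9](C)[CH3:2]`, C2 is a methyl carbon carrying the former H6, and N9 has C2 and the two methyl groups as its three substituents. In the alkene `[CH2:8]=[C:6](C)COC`, C6 and C8 are the two carbons of the double bond. The drawing fixes which bonds change and leaves the path itself open: its height, the place of its transition state and the timing of the bonds.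

Following that path calls for a convention. Unless something else is named, barriers are counted from the minimum at the reactant end of the path and given in electronic energy, in the gas phase, at B3LYP-D3(BJ)/def2-SVP, and the bond orders are of Wiberg's kind, in the IAO basis. The atoms to watch are H6, C2, C6, C8 and N9: at 1% of the stretch of the path in which the bonds change, the electronic energy at B3LYP-D3(BJ)/def2-SVP in the gas phase is 3.0 kcal/mol above the minimum at the reactant end of the path, with H6-C2 at 2.30 Å (bond order 0.05), H6-C6 at 1.11 Å (0.87), C8-N9 at 1.61 Å (0.84).

Where does the transition state lie? The transition state lies at 22% of the stretch of the path in which the bonds change. Judged by how far the bond changes have come at the transition state, 17% on average (under 40% early, over 60% late), the transition state is early; the per cent of the stretch says where it lies on the way, which is another measure. The path runs in two stages through a single transition state, with no minimum between them.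

How high is this saddle point? The calculation gives a barrier that comes to 4.7 kcal/mol in electronic energy above the minimum at the reactant end of the path at B3LYP-D3(BJ)/def2-SVP in the gas phase. Beside it stands a barrier that comes to 12.9 kcal/mol in electronic energy above the minimum at the reactant end of the path at ωB97M-V/def2-TZVP//B3LYP-D3(BJ)/def2-SVP in the gas phase.

Which of the three bonds has come furthest at the transition state? At the transition state, C8-N9 is further along than H6-C2, and at the transition state, H6-C6 is less advanced than C8-N9.

And do the bonds change together or one after the other? Along the path C8-N9 changes before H6-C2, and along the path C8-N9 changes before H6-C6. Along the path H6-C6 and H6-C2 change together.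

How far along the stretch is each bond half changed? C8-N9 is half changed at 33% of the stretch of the path in which the bonds change, H6-C2 is half changed at 65% of that stretch, and H6-C6 is half changed at 65% of that stretch.

C2 takes H6 from C6 in the same step that frees N9 from C8. Back at H6, C2, C6, C8 and N9, at 97% of the stretch of the path in which the bonds change, the electronic energy at B3LYP-D3(BJ)/def2-SVP in the gas phase is 31.3 kcal/mol below the minimum at the reactant end of the path, with H6-C2 at 1.11 Å (bond order 0.91), H6-C6 at 2.16 Å (0.03), C8-N9 at 2.37 Å (0.10). At 97% of that stretch the path is not yet at its end: the energy there lies 17.3 kcal/mol above the minimum at the product end of the path. The step carries a reaction energy that comes to -48.6 kcal/mol in electronic energy between the minima at the two ends of the path at B3LYP-D3(BJ)/def2-SVP in the gas phase.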